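Student: When a paper quotes a barrier for this rearrangement, how high is it at each level that was tried?

Tutor: Let us begin with the molecule, `C[Si](C)(C)[C@H:6]([CH:9]=[CH2:2])[O:4][C:1](C)=[CH2:8]`. C6 carries three things that matter: a trimethylsilyl group, the vinyl group made of C9 and C2, and the oxygen O4. On the other side of O4 stands C1, which bears a methyl group and the terminal methylene C8. Follow the chain from C8 through C1, O4, C6 and C9 to C2, and you have six atoms with a double bond at each end and the ether oxygen between them.

Now look at the product, `C[Si](C)(C)/[CH:6]=[CH:9]\[CH2:2][CH2:8][C:1](C)=[O:4]`. The two methylene ends are joined, so C8-C2 forms. The oxygen has left the silyl-bearing carbon, so O4-C6 breaks. The remaining four bonds change their order. C1-O4 rises to a double bond and gives a methyl ketone, while C8-C1 drops to a single bond. C6-C9 rises to a double bond, which leaves the silyl group on an alkene carbon, while C9-C2 drops to a single bond. At the saddle point the reacting atoms form a ring of six atoms, and its shape is a boat.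

That is what the structures tell us. The open questions are these. How high is the barrier at the level where the geometries were found? What do the other levels give as single points on those same optimised structures? By how much does each differ from the geometry's own level?

A convention is needed before any energy is named: the level is B3LYP-D3(BJ)/def2-SVP in the gas phase and the energies are given in electronic energy, unless something else is named; a barrier is counted from the reactant at its lowest located minimum.

For the barriers, the barrier in electronic energy above the reactant at its lowest located minimum in the gas phase, always with the saddle point and the minima on both sides as optimised at B3LYP-D3(BJ)/def2-SVP, comes to 27.2 kcal/mol at B3LYP-D3(BJ)/def2-SVP, 26.2 kcal/mol at B3LYP-D3(BJ)/def2-TZVP, 34.0 kcal/mol at ωB97M-V/def2-TZVP and 33.0 kcal/mol at ωB97X-D/6-311+G(d,p).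

The reaction energies deserve a paragraph of their own. The geometry's own level yields a reaction energy in electronic energy between the separate, relaxed molecules of the two sides at B3LYP-D3(BJ)/def2-SVP in the gas phase that comes to -22.1 kcal/mol. With the next basis set comes a reaction energy in electronic energy between the separate, relaxed molecules of the two sides at B3LYP-D3(BJ)/def2-TZVP//B3LYP-D3(BJ)/def2-SVP in the gas phase that comes to -21.0 kcal/mol. The third level in the row has a reaction energy in electronic energy between the separate, relaxed molecules of the two sides at ωB97M-V/def2-TZVP//B3LYP-D3(BJ)/def2-SVP in the gas phase that comes to -21.6 kcal/mol. The fourth returns a reaction energy in electronic energy between the separate, relaxed molecules of the two sides at ωB97X-D/6-311+G(d,p)//B3LYP-D3(BJ)/def2-SVP in the gas phase that comes to -23.7 kcal/mol.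

Now the shifts of the barrier, in the same order of levels. To start, going from B3LYP-D3(BJ)/def2-SVP to ωB97M-V/def2-TZVP//B3LYP-D3(BJ)/def2-SVP, in electronic energy in the gas phase, raises the barrier, counted from the reactant at its lowest located minimum, by 6.8 kcal/mol. Likewise, going from B3LYP-D3(BJ)/def2-SVP to ωB97X-D/6-311+G(d,p)//B3LYP-D3(BJ)/def2-SVP, in electronic energy in the gas phase, raises the barrier, counted from the reactant at its lowest located minimum, by 5.8 kcal/mol.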